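`C[CH2:7][N:6]1[CH2:1][CH2:3][N:2]([CH2:5]n2nc(-c3ccncc3)oc2=S)[CH2:4][CH2:8]1`

The moving part of this molecule is the saturated ring C8-C4-N2-C3-C1-N6, with methylene carbons on both sides and the nitrogens N2 and N6 facing each other across it: `C[CH2:7][N:6]1[CH2:1][CH2:3][N:2]([CH2:5]n2nc(-c3ccncc3)oc2=S)[CH2:4][CH2:8]1`. The step is a piperazine ring moving out of its chair. N6 carries an ethyl group through C7, and N2 carries the methylene C5, which links the ring to a ring nitrogen of an oxadiazole-thione bearing a pyridine ring. The chair is the one in which C5 on N2 is equatorial and C7 on N6 is equatorial. Both energies and geometries rest on a neural network potential, OrbMol v2.

The forecaster, seeing only the drawing and the motion, took the starting chair as the best arrangement on offer, with both nitrogen substituents equatorial and every ring bond staggered. Leaving it meant flattening one end of the ring and driving the torsions about C1-C3 and C4-C8 through eclipsing, and this torsional strain was judged to dominate the barrier, much as in cyclohexane. The two nitrogens, which pyramidalise easily and carry no axial hydrogens, and the softly bending carbon-nitrogen bonds led the forecaster to place the barrier slightly below that of the carbocycle. The substituents were expected mostly to ride along in roughly isoclinal positions of the twist-boat, with either nitrogen free to relax by partial flattening or inversion, which avoided any severe flagpole clash. The ethyl group on N6 was thought to cost little, and the bulkier group on C5 could swing its flat ring away from the piperazine. Donation from the N2 lone pair into the bond from C5 to the ring nitrogen of the heterocycle depended mainly on rotation about N2-C5, so it was taken to survive with perhaps a small loss. The twist-boat was forecast as a true minimum, its energy above the chair trimmed a little by relief of lone pair and gauche interactions and pushed up a little by the crowded substituents.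

A chair stands at the start and a boat-like form at the end. The measure is gas-phase electronic energy, from the starting minimum. The ring crosses a 10.9 kcal/mol barrier. The path began from a single initial conformer. For the barrier the guess was 10.5 kcal/mol, 0.4 kcal/mol too low. The second minimum sits 4.3 kcal/mol above the first. The boat-like form has a return barrier of 6.6 kcal/mol. On the end minus the start the forecaster offered 6.0 kcal/mol, which is 1.7 kcal/mol too high. The potential approximates ωB97M-V with def2-TZVPD. At the top of the barrier the angle sum at N2 comes to 349°; it is about 340° in the chair and about 350° in the boat-like form. In the chair the total of the bond angles around N6 is about 335°, at the top of the barrier 331°, in the boat-like form about 330°. The ring's puckering amplitude moves from 0.58 Å through 0.58 Å at the top of the barrier to 0.72 Å. This is the first leg of a ring inversion; the way on to the other chair was not computed.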